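How far along its path does the saddle point of this step lie, and does the step go with the others of its class?

Start with the drawing, and with what sits on the atoms that react: `C[Si](C)(C)C[C:2]1=[CH:7][O:1][C@@H:6]1C>>C[Si](C)(C)C/[C:2](=[CH:6]\C)[CH:7]=[O:1]`. The molecule on the left holds a ring of four atoms, running O1, C6, C2, C7 and back to O1, and a double bond joins C2 and C7 inside that ring. C6 is the ring's saturated carbon. It carries one hydrogen and a methyl group, it is a stereocentre as drawn, and it is bonded to O1 on one side and to C2 on the other. C7 carries a single hydrogen and is bonded to O1. C2 carries no hydrogen. Its substituent is a methylene group, and the silicon of a trimethylsilyl group is bonded to that methylene carbon, so the silicon stands next to C2 and not on it. O1 has only its two ring bonds. The molecule on the right is open-chain: an aldehyde with C7 as its carbonyl carbon and O1 as its carbonyl oxygen, with an alkene attached at C2.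

As drawn, from left to right, this step is a four-electron ring opening of a 2H-oxete.

Now go round the ring and take the changes one at a time. O1-C6 breaks, and this is the one bond of the ring that is lost. O1-C7 rises to a double bond, which gives the aldehyde. C2-C6 rises to a double bond. C7-C2 drops to a single bond. The four ring atoms stay linked as a chain, O1, C7, C2, C6, and only its two ends are parted. Every substituent stays where it was: the methyl group and the hydrogen on C6, the hydrogen on C7, the silylated methylene group on C2. In the product C2 has three carbon neighbours, C7, C6 and that methylene carbon. The stereocentre at C6 is gone, and the double bond between C2 and C6 has a defined geometry as drawn.

So how much of the breaking of O1-C6 has happened at the saddle point, on the path that runs from it down to both ends?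

At B3LYP-D3(BJ)/def2-SVP in the gas phase: electronic energies, counted from the minimum at the reactant end of the path; a bond's progress is the share made of its change in Wiberg bond order between the path's two ends. The step has a barrier of 24.7 kcal/mol and a reaction energy of -28.1 kcal/mol. The saddle point in numbers: O1-C6 1.97 Å (bond order 0.53). 45%: so far the breaking bond has come at the saddle point; over 209 steps of the class, computed alike, the median is 48%, and the middle eight tenths run from 45% to 57%: this step lies at the lower edge of that span, within a point of its end. Halved at the median of their reaction energies, -27.6 kcal/mol, these steps show a median of 48% at the saddle points of the more downhill half and of 50% in the other half: 2 points apart, the more downhill half the less far along, but step by step the tie is weak (a correlation of +0.23 between reaction energy and progress; under +0.50): in this class the two halves do not part clearly; this step is of the more downhill half. Its class beside two others computed alike, in the order of their median reaction energies; each gives that median and the median of how far the bonds have come at the saddle points: 233 steps of the kind a 1,3-dipolar cycloaddition of a diazo compound to an alkyne: -44.0 kcal/mol, 27%; this step's own class, 209 steps: -27.6 kcal/mol, 48%; 58 steps of the kind a 1,5-electrocyclisation of a vinyldiazo compound to a 3H-pyrazole: -2.4 kcal/mol, 41%. In this step's class the bonds have come within 9 points of the class's median in eight of ten or more of the steps: so much to allow for on a next step of the class. At the more reliable ωB97M-V/def2-TZVP the median reaction energy for the 1,5-electrocyclisation of a vinyldiazo compound to a 3H-pyrazole would be about -9 kcal/mol in place of -2.4 kcal/mol.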